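The bonds that have to be made and broken carry their atom labels in the reaction as drawn: `Cc1cccc(-[n:1]2[n:7][c:5](C)[o:8][c:9]2=O)c1>>Cc1cccc([N-:1][N+:7]#[C:5]C)c1.O=[C:9]=[O:8]`.

As drawn, from left to right, this step is a loss of carbon dioxide from a 1,3,4-oxadiazol-2(3H)-one to a nitrile imine.

Which bonds are gone on the product side? C5-O8 breaks and N1-C9 breaks. These two cuts detach the pair C9 and O8 from the remaining atoms. No two atoms that stand apart in the reactant are joined in the products, and the drawing has no new bond between separate atoms.

What is the molecule on the left? It is a single neutral five-membered ring of two nitrogens, two carbons and one oxygen, with a carbonyl oxygen outside the ring.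

What sits at the reacting atoms? N1 bears a methylphenyl group, its methyl meta to the point of attachment. C5 bears a methyl group. C9 bears the carbonyl oxygen.

What are the two molecules on the right? One is carbon dioxide, made of C9, O8 and the former carbonyl oxygen: C9-O8 rises to a double bond. The other is the open-chain nitrile imine, which keeps both nitrogens, C5 and its methyl group, and the methylphenyl group. In it, C5-N7 rises to a triple bond. N7 has a formal positive charge and N1 a formal negative charge.

Each reaction energy is the difference between the separate, relaxed molecules of the two sides: what the product side has, less what the reactant side has; the level is B3LYP-D3(BJ)/def2-SVP in the gas phase, for geometries and harmonic frequencies too; in this class one molecule becomes two; 298.15 K, every species an ideal gas at 1 atm.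

In electronic energy the reaction energy is 45.0 kcal/mol, in free energy 28.8 kcal/mol: this step's correction comes to -16.2 kcal/mol.

-13.6 kcal/mol is the entropy term by itself: splitting one molecule into two trades vibration for translation and rotation; the rest of the correction, -2.6 kcal/mol, is zero-point energy and thermal enthalpy.

Across all classes, over 8,144 computed steps in which one molecule becomes two (none larger than 24 non-hydrogen atoms), -15.1 kcal/mol is the median correction, and from -17.1 kcal/mol to -13.3 kcal/mol lie four in five; where no class is known, take 15.1 kcal/mol off the electronic reaction energy and keep a margin of 2.0 kcal/mol. The margin is too narrow for some kinds of splitting, though, which take off about 18 kcal/mol.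

Among 111 counted steps of this class the median correction is -16.4 kcal/mol; -16.9 kcal/mol to -15.7 kcal/mol holds four in five; this step's own correction lies inside that range.

The reaction energy in free energy of a further step of this class is estimated by its electronic reaction energy less 16.4 kcal/mol, the margin being 0.7 kcal/mol, as far as that range reaches from the median; such a margin covers the correction alone and says nothing of how accurate either reaction energy is.

For this step the coarser estimate is 29.9 kcal/mol, the computed value 28.8 kcal/mol: 1.1 kcal/mol away, inside the coarser rule's margin of 2.0 kcal/mol.

With the class known, 45.0 kcal/mol less 16.4 kcal/mol comes to 28.6 kcal/mol, which leaves 0.2 kcal/mol to the computed 28.8 kcal/mol, inside the class's margin of 0.7 kcal/mol; on this step the class's rule is the closer of the two.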